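`C[Si](C)(C)[CH:8]=[N+:7]=[N-:3].COC[CH:4]=[CH2:5]`

Let us write the bonds on the board before anything else. C8-C4 forms and N3-C5 forms; those are the two new bonds. C4-C5 drops to a single bond, and C8-N7 drops to a single bond as well. The partners are `C[Si](C)(C)[CH:8]=[N+:7]=[N-:3]`, where C8 carries the trimethylsilyl group and N3 is the terminal nitrogen with the formal negative charge, and `[CH2:5]=[CH:4]COC`, where C4 carries the methoxymethyl arm and C5 is the methylene end. We pair the silyl-bearing carbon with the substituted alkene carbon, and the terminal nitrogen with the methylene end. With labels the whole step reads `C[Si](C)(C)[CH:8]=[N+:7]=[N-:3].COC[CH:4]=[CH2:5]>>COC[C@@H:4]1[C@@H:8]([Si](C)(C)C)[N:7]=[N:3][CH2:5]1`. At the saddle point the reacting atoms C8, N7, N3, C5 and C4 form a ring of five atoms. The product `COC[C@H]1CN=N[C@@H]1[Si](C)(C)C` keeps the double bond between the two nitrogens and places the silyl group and the methoxymethyl arm on neighbouring ring carbons.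

Now we need an energy, and with it a convention. For everything that we write below, the level is B3LYP-D3(BJ)/def2-SVP in the gas phase and the energies are given in electronic energy, unless something else is named; a barrier is counted from the separated molecules. The saddle point and the minima on both sides are optimised at that level, and every other level is a single point on those same structures. How high is the climb at the geometry's own level? We write down a barrier of 10.8 kcal/mol in electronic energy above the separated molecules at B3LYP-D3(BJ)/def2-SVP in the gas phase. Where does the product lie? For that the same calculation yields a -30.6 kcal/mol reaction energy in electronic energy between the separate, relaxed molecules of the two sides at B3LYP-D3(BJ)/def2-SVP in the gas phase.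

What does a barrier on the board owe to the level written beside it? We keep the basis set and take the other functional. That single point returns a barrier of 10.3 kcal/mol in electronic energy above the separated molecules at PBE0-D3(BJ)/def2-SVP//B3LYP-D3(BJ)/def2-SVP in the gas phase, alongside a -38.6 kcal/mol reaction energy in electronic energy between the separate, relaxed molecules of the two sides at PBE0-D3(BJ)/def2-SVP//B3LYP-D3(BJ)/def2-SVP in the gas phase. Against the geometry's own level, going from B3LYP-D3(BJ)/def2-SVP to PBE0-D3(BJ)/def2-SVP//B3LYP-D3(BJ)/def2-SVP, in electronic energy in the gas phase, moves the barrier, counted from the separated molecules, by 0.4 kcal/mol, which counts as about the same.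

Next we take the remaining level of our set, again on the same structures. Here we find a barrier of 13.4 kcal/mol in electronic energy above the separated molecules at PBE0-D3(BJ)/def2-TZVP//B3LYP-D3(BJ)/def2-SVP in the gas phase, and for the step as a whole a -35.1 kcal/mol reaction energy in electronic energy between the separate, relaxed molecules of the two sides at PBE0-D3(BJ)/def2-TZVP//B3LYP-D3(BJ)/def2-SVP in the gas phase. How does this barrier stand against our starting value? As computed, going from B3LYP-D3(BJ)/def2-SVP to PBE0-D3(BJ)/def2-TZVP//B3LYP-D3(BJ)/def2-SVP, in electronic energy in the gas phase, raises the barrier, counted from the separated molecules, by 2.6 kcal/mol.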